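In `O=[N+]([O-])c1ccc([C:3]#[N+:5][CH2-:9])cc1.c1cc([C:6]#[CH:4])co1>>O=[N+]([O-])c1ccc([C:3]2=[N:5][CH2:9][CH:4]=[C:6]2c2ccoc2)cc1`, the bonds to be made are C3-C6 and C9-C4, and C6-C4 is a triple bond on the left and a double bond on the right. As drawn, from left to right, this step is a 1,3-dipolar cycloaddition of a nitrile ylide to an alkyne. The first molecule on the left holds a chain of three atoms, C3, N5 and C9, attached to a benzene ring. C3 is triple-bonded to N5 and carries that ring, which has a nitro group at the position opposite C3. N5 bears a formal positive charge. C9 is a methylene end with two hydrogens and a formal negative charge, singly bonded to N5. The partner is an alkyne with the two carbons C6 and C4. C4 is the terminal carbon and carries one hydrogen. C6 carries a furan ring, attached through a ring carbon two bonds from the ring oxygen. The new bonds pair the atoms in a definite way as drawn: C3 and C6, each bearing a ring, are joined, and C9 and C4, each bearing hydrogen, are joined. The nitro group, the benzene ring and the furan ring stand apart from both new bonds. New in the product is a five-membered ring of C3, N5, C9, C4 and C6. It holds a carbon-nitrogen double bond between C3 and N5 as well as the double bond C6-C4, and the formal charges on N5 and C9 are gone. C3 bears the nitrophenyl group, C6 the furan ring, C4 one hydrogen and C9 two. On geometries from B3LYP-D3(BJ)/def2-SVP throughout: electronic energies in the gas phase, with barriers from the separated molecules. At M06-2X/def2-TZVP this step's barrier is 8.1 kcal/mol, at ωB97M-V/def2-TZVP 8.4 kcal/mol: a move by +0.3 kcal/mol. Among the 31 steps of its class computed alike the median move is -0.3 kcal/mol; between -0.8 kcal/mol and +0.3 kcal/mol lie eight of ten: this step lies at the upper edge of that span. A small median move, -0.3 kcal/mol: what counts on a next step of this class computed alike is the allowance, 0.6 kcal/mol around the barrier at M06-2X/def2-TZVP with the median added: it held in eight of ten or more of these steps. For this step too the sum came within the allowance: 7.8 kcal/mol, 0.6 kcal/mol from its barrier at ωB97M-V/def2-TZVP; without the median added the miss is 0.3 kcal/mol; this step is one of the 31 steps counted.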